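Exam question: for the reaction `C[CH:3]=[N+:1]=[N-:9].C[C:4](C)=[CH:7]C1CCC1>>C[C@H:3]1[N:1]=[N:9][C:4](C)(C)[C@H:7]1C1CCC1`, trace the path from the two reactants to the product, and state where the transition state lies, how high it stands and how the forming bonds share the work.

Answer: two bonds have to be made, C3-C7 and N9-C4. Every atom of the two reactants stays in the product. C3-N1 drops to a single bond, and C7-C4 drops to a single bond. N1-N9 is drawn as a double bond on both sides of the arrow.

The diazo compound `C[CH:3]=[N+:1]=[N-:9]` has a chain of three atoms, C3, N1 and N9. C3 bears a methyl group and one hydrogen, N1 has the formal positive charge and N9 the formal negative charge. The alkene `C[C:4](C)=[CH:7]C1CCC1` has its double bond between C4, which bears two methyl groups, and C7, which bears one hydrogen and the cyclobutyl group. The two ends of the chain, C3 and N9, are the atoms that bond to the two alkene carbons, C7 and C4.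

The product `C[C@H:3]1[N:1]=[N:9][C:4](C)(C)[C@H:7]1C1CCC1` has a five-membered ring. Going round it, C3 is bonded to N1, N1 to N9, N9 to C4, C4 to C7 and C7 to C3. C3 keeps its methyl group, C4 keeps its two methyl groups and C7 keeps the cyclobutyl group, a four-membered ring.

The step drawn here, read from left to right, is a 1,3-dipolar cycloaddition of a diazo compound to an alkene.

Two conventions apply to the values below. Energies are given in electronic energy at B3LYP-D3(BJ)/def2-SVP in the gas phase and a barrier is counted from the complex of the two partners, unless something else is named. Bond orders are Wiberg bond orders in the IAO basis and charges are IAO charges.

The atoms to look at on the climb are C3 with C7 and N9 with C4. 27% of the way along the stretch of the path in which the bonds change, the electronic energy at B3LYP-D3(BJ)/def2-SVP in the gas phase lies 17.6 kcal/mol above the complex of the two partners; C3-C7 measures 2.43 Å (bond order 0.21), N9-C4 measures 2.35 Å (0.18).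

Where does the transition state lie? The transition state comes at 37% of the stretch of the path in which the bonds change.

How high does it stand? The climb comes out as an 18.9 kcal/mol barrier above the complex of the two partners, in electronic energy at B3LYP-D3(BJ)/def2-SVP in the gas phase. Beside it stands a 21.0 kcal/mol barrier above the complex of the two partners, in electronic energy at ωB97M-V/def2-TZVP//B3LYP-D3(BJ)/def2-SVP in the gas phase.

How far have the forming bonds come at that saddle point? The two forming bonds have made 32% of their change in bond order at the transition state, on average: by that measure (under 40% early, over 60% late) it is early; where it lies on the way, in per cent of the stretch, is another measure.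

Which of the two has come further there? C3-C7 and N9-C4 are about equally far along at the transition state.

Do the two bonds change together or one after the other? Along the path C3-C7 and N9-C4 change together.

Where along the stretch does each bond reach its midpoint? C3-C7 is half changed at 48% of the stretch of the path in which the bonds change, and N9-C4 is half changed at 52% of that stretch.

Along the path the bonds change in one stage.

The pairs to read on the descent are again C3 with C7 and N9 with C4. 98% of the way along the stretch of the path in which the bonds change, the electronic energy at B3LYP-D3(BJ)/def2-SVP in the gas phase lies 19.3 kcal/mol below the complex of the two partners; C3-C7 measures 1.65 Å (bond order 0.93), N9-C4 measures 1.64 Å (0.87).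

The point at 98% of that stretch is not the path's end: its energy stands 9.8 kcal/mol above the minimum at the product end of the path. The calculation gives a reaction energy of -29.1 kcal/mol between the minima at the two ends of the path, in electronic energy at B3LYP-D3(BJ)/def2-SVP in the gas phase. On the same geometries the more reliable ωB97M-V/def2-TZVP gives this step a reaction energy of -37.7 kcal/mol.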